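Question: which bonds does the step `[CH:4]#[N+:2][CH2-:8].C1CC([CH:1]=[CH2:5])C1>>C1CC([C@H:1]2[CH2:8][N:2]=[CH:4][CH2:5]2)C1` make and break, and what barrier does the calculation give for it?

As drawn, from left to right, this step is a 1,3-dipolar cycloaddition of a nitrile ylide to an alkene.

The bonds to be made are C4-C5 and C8-C1, and C5-C1 drops to a single bond; no bond is drawn as broken outright. In the ylide, C4 bears one hydrogen and a triple bond to N2, which carries the formal positive charge, and C8 is a methylene end with the formal negative charge. In the alkene, C5 is a methylene end, and C1 bears one hydrogen and a cyclobutane ring. The product has a new five-membered ring of C1, C8, N2, C4 and C5, with no formal charges: C4 is double-bonded to N2, and C1 is a stereocentre.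

Electronic energies in the gas phase, barriers from the separated molecules; both levels on geometries from B3LYP-D3(BJ)/def2-SVP. This step's barrier is 5.0 kcal/mol at B3LYP-D3(BJ)/def2-SVP and 7.8 kcal/mol at ωB97M-V/def2-TZVP: it moves by +2.8 kcal/mol. Computed alike, 250 steps of its class show a median move of +2.9 kcal/mol; the middle eight tenths reach from +2.4 kcal/mol to +3.5 kcal/mol: this step lies inside that span. The class's median added to the barrier at B3LYP-D3(BJ)/def2-SVP estimates the barrier at ωB97M-V/def2-TZVP for a next step computed alike, 0.6 kcal/mol being the allowance: no fewer than eight of ten counted steps lay within the allowance. With no median added, this step's two barriers, 5.0 kcal/mol and 7.8 kcal/mol, are 2.8 kcal/mol apart; counting the median in, the sum is 7.9 kcal/mol, the distance 0.1 kcal/mol: within the allowance. This step is one of the 250 steps counted.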